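In `C[CH:8]=[N+:3]=[N-:5].COC[C:2]#[C:1]C>>COC[C:2]1=[C:1](C)[N:5]=[N:3][C@H:8]1C` and in `CC(=O)[CH:8]=[N+:3]=[N-:5].COC[C:2]#[C:1]C>>COC[C:2]1=[C:1](C)[N:5]=[N:3][C@@H:8]1C(C)=O` a diazo compound meets the same alkyne. In both drawings C8-C2 forms, N5-C1 forms, and the product holds a ring of five atoms. On the alkyne, C1 carries a methyl group and C2 a methoxymethyl group, and these two groups stay the same throughout. The one group that varies sits on C8 itself, an atom that gains a bond: methyl in one member, acetyl in the other.

The forecaster reasoned that the alkyne offered no acceptor group and that the reaction would hang on the nucleophilicity of C8. The methyl group was expected to keep the filled orbital of the dipole high. An acetyl group on C8 should pull electron density out of the dipole and should make C8 a poorer nucleophile. It would also stabilize the ground state of the dipole by conjugation, and bending the dipole should then demand extra distortion energy. The forecaster concluded that the methyl member would have the lower barrier and that the gap would be clear.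

Energies are given in electronic energy at ωB97M-V/def2-TZVP//B3LYP-D3(BJ)/def2-SVP in the gas phase and a barrier is counted from the separated molecules, unless something else is named. On the order of the two barriers, the blind forecast that the methyl member would have the lower barrier holds: the barrier in electronic energy above the separated molecules at ωB97M-V/def2-TZVP//B3LYP-D3(BJ)/def2-SVP in the gas phase for the acetyl member, 18.8 kcal/mol, is higher than that for the methyl member, 13.4 kcal/mol. The blind forecast of 4.0 kcal/mol for the gap by which the methyl member would lie below the other, both barriers taken in electronic energy above the separated molecules at ωB97M-V/def2-TZVP//B3LYP-D3(BJ)/def2-SVP in the gas phase, came out 1.4 kcal/mol too small, which counts as a hit. In the calculation, the barrier in electronic energy above the separated molecules at ωB97M-V/def2-TZVP//B3LYP-D3(BJ)/def2-SVP in the gas phase of the methyl member lies 5.4 kcal/mol below that of the acetyl member.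

Each transition state holds the reacting atoms in a ring of five atoms, and the acetyl member is s-trans at its transition state. The changed group stands on C8. The next bond to ask about is C8-C2, which forms at that atom, and then N5-C1 at the other end of the diazo unit. The bond orders are of Wiberg's kind, in the IAO basis, at B3LYP-D3(BJ)/def2-SVP. The two members are about the same in the C8-C2 distance and the mean share of their change in bond order that the two forming bonds have made, all at the transition state. The optimised structures have lengths of 2.27 Å for C8-C2 and 2.22 Å for N5-C1 at the transition state of the acetyl member. Beside these stand lengths of 2.27 Å for C8-C2 and 2.34 Å for N5-C1 at the transition state of the methyl member.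

Next comes the evenness of the two new bonds: the synchronicity at the transition state of the methyl member, 0.88, is smaller than that at the transition state of the acetyl member, 0.96. At the transition state of the acetyl member, C8-C2 and N5-C1 are about equally far along. As for the position on the path, the transition state is early in both members. The step ends at the ring `COCC1=C(C)N=N[C@H]1C` in one member and at the ring `COCC1=C(C)N=N[C@@H]1C(C)=O` in the other, and for these two ends the reaction energy in electronic energy between the separate, relaxed molecules of the two sides at ωB97M-V/def2-TZVP//B3LYP-D3(BJ)/def2-SVP in the gas phase for the acetyl member, -50.1 kcal/mol, is higher than that for the methyl member, -59.5 kcal/mol.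

And the N5-C1 distance at the transition state, how does it go with the barrier in this pair?

In this pair the lower barrier in electronic energy above the separated molecules at ωB97M-V/def2-TZVP//B3LYP-D3(BJ)/def2-SVP in the gas phase goes with the longer N5-C1 distance at the transition state.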